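Start with the azides as drawn. `C=CC[N:7]=[N+:4]=[N-:5]` carries an allyl group on N7, and `C=CN=[N+]=[N-]` carries a vinyl group on the same atom. Both meet the same partner, `[CH:9]#[C:1]c1ccoc1`, a furan ring with an alkyne on it: C1 bears the ring and C9 is the end of the alkyne that bears hydrogen. The allyl reaction is drawn as `C=CC[N:7]=[N+:4]=[N-:5].c1cc([C:1]#[CH:9])co1>>C=CC[n:7]1[n:4][n:5][c:1](-c2ccoc2)[cH:9]1`, and the vinyl reaction as `C=C[N:7]=[N+:4]=[N-:5].c1cc([C:1]#[CH:9])co1>>C=C[n:7]1[n:4][n:5][c:1](-c2ccoc2)[cH:9]1`.

Two bonds form in each, N7-C9 and N5-C1. The carbons of the triple bond and the three azide nitrogens end up in one ring, as the allyl product `C=CC[n:7]1[cH:9][c:1](-c2ccoc2)[n:5][n:4]1` shows, with N4 between N7 and N5. The group that changes therefore sits right on an atom that gains a bond. In the allyl azide a saturated carbon stands between N7 and the double bond, and in the vinyl azide the double bond is attached directly to N7.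

In the forecaster's view the allyl group would act like a plain alkyl group. The forecaster reasoned that the vinyl double bond would conjugate with the azide and lower its empty orbital. It reasoned that the filled alkyne orbital would then interact better with that empty orbital on N7. The forecaster argued that N7 would also be flatter from the start, so that bending the azide should cost a little less, but that premise is mistaken: N7 is bonded to only two atoms in both azides and cannot be pyramidal in either. The forecaster concluded that the vinyl member would have the lower barrier, and it guessed a size for the gap.

Energies are given in electronic energy at ωB97M-V/def2-TZVP//B3LYP-D3(BJ)/def2-SVP in the gas phase and a barrier is counted from the separated molecules, unless something else is named. The blind forecast that the vinyl member would have the lower barrier does not hold: the barrier in electronic energy above the separated molecules at ωB97M-V/def2-TZVP//B3LYP-D3(BJ)/def2-SVP in the gas phase for the vinyl member, 20.6 kcal/mol, is higher than that for the allyl member, 19.2 kcal/mol. As for the size of the gap, the blind forecast of 1.5 kcal/mol for the gap by which the vinyl member would lie below the other, both barriers taken in electronic energy above the separated molecules at ωB97M-V/def2-TZVP//B3LYP-D3(BJ)/def2-SVP in the gas phase, came out 2.9 kcal/mol too large. Set side by side, the barrier in electronic energy above the separated molecules at ωB97M-V/def2-TZVP//B3LYP-D3(BJ)/def2-SVP in the gas phase of the allyl member lies 1.4 kcal/mol below that of the vinyl member.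

Now to each transition state, taking the new bonds in turn. Charges are IAO charges and bond orders are Wiberg bond orders in the IAO basis, at B3LYP-D3(BJ)/def2-SVP. The bond to ask about is N7-C9, on the atom that carries the changed group, and its partner is N5-C1 at the opposite end of the azide. In the allyl case, N7-C9 and N5-C1 are about equally far along at the transition state of the allyl member. In the vinyl case, N7-C9 and N5-C1 are about equally far along at the transition state of the vinyl member. The two members are about the same in the share of its change in bond order that N7-C9 has made, the share of its change in bond order that N5-C1 has made, the charge on C9 and the charge on C1, all at the transition state.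

On the changed atom itself, the charge on N7 at the transition state of the vinyl member, -0.16 e, is more positive than that at the transition state of the allyl member, -0.19 e. The opposite end of the azide shows -0.17 e on N5 at the transition state of the allyl member, beside -0.15 e on N5 at the transition state of the vinyl member. As for the position along the path, the transition state is early in both members.

At the end of the step, the reaction energy in electronic energy between the separate, relaxed molecules of the two sides at ωB97M-V/def2-TZVP//B3LYP-D3(BJ)/def2-SVP in the gas phase for the vinyl member, -72.3 kcal/mol, is higher than that for the allyl member, -75.3 kcal/mol. Turning back to the barriers, the barrier in electronic energy above the separated molecules at B3LYP-D3(BJ)/def2-SVP in the gas phase for the vinyl member, 14.2 kcal/mol, is higher than that for the allyl member, 13.1 kcal/mol.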